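`C[CH:9](O[C:6](N)=[O:5])[N:7]=O`

Two bonds have to be made here, C9-C6 and N7-O5, and one has to go: C9-N7 breaks. The starting material is `CC(N=O)OC(N)=O`, with labels `C[CH:9](O[C:6](N)=[O:5])[N:7]=O`. C9 carries a methyl group, the nitroso nitrogen N7 and an oxygen that links it to the carbamate carbon C6. C6 in turn holds an amino group and the carbonyl oxygen O5.

In the product, `C[CH:9]1O[C:6]1(N)[O:5][N:7]=O`, the nitroso group has left C9 and now hangs on O5. C9 is joined to C6, so a ring of three atoms closes in the drawn product: C9, the linking oxygen and C6. The C6-O5 bond drops to a single bond. All of this happens in the same step.

At the saddle point the reacting atoms C9, C6, O5 and N7 form a ring of four atoms. The structures of that saddle point and of the minima on both sides of it were optimised at B3LYP-D3(BJ)/def2-SVP in the gas phase. Every other level took over those structures and gave energies only.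

A chemist who reads a barrier in a paper reads a barrier at some level. How high is the climb for this migration of the nitroso group? By how much does the number move when the level is changed while the structures stay as they are? Which way does each change go?

A word on conventions comes in now: unless something else is named, an energy here is an electronic energy at B3LYP-D3(BJ)/def2-SVP in the gas phase, and a barrier is counted from the minimum at the reactant end of the path.

The shifts are told one level at a time. The dispersion term is taken away while the basis set stays, and in electronic energy in the gas phase, the change from B3LYP-D3(BJ)/def2-SVP to B3LYP/def2-SVP//B3LYP-D3(BJ)/def2-SVP moves the barrier, counted from the minimum at the reactant end of the path, by 0.9 kcal/mol, which counts as about the same. Next comes the second of the other levels, where in electronic energy in the gas phase, the change from B3LYP-D3(BJ)/def2-SVP to M06-2X/def2-TZVP//B3LYP-D3(BJ)/def2-SVP raises the barrier, counted from the minimum at the reactant end of the path, by 5.9 kcal/mol. For the third of them, in electronic energy in the gas phase, the change from B3LYP-D3(BJ)/def2-SVP to ωB97M-V/def2-TZVP//B3LYP-D3(BJ)/def2-SVP raises the barrier, counted from the minimum at the reactant end of the path, by 4.4 kcal/mol.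

Now the barriers themselves, in the same order of levels. Keeping the structures of the saddle point and of the minima on both sides as B3LYP-D3(BJ)/def2-SVP gave them, the barrier in electronic energy above the minimum at the reactant end of the path in the gas phase is 72.1 kcal/mol at B3LYP-D3(BJ)/def2-SVP, 73.1 kcal/mol at B3LYP/def2-SVP, 78.1 kcal/mol at M06-2X/def2-TZVP and 76.5 kcal/mol at ωB97M-V/def2-TZVP.

What remains is the energy of the product end against the reactant end. How does the three-membered ring with its nitrite group compare with the open carbamate? At the geometry's own level the calculation finds a reaction energy of 52.3 kcal/mol in electronic energy between the minima at the two ends of the path at B3LYP-D3(BJ)/def2-SVP in the gas phase. With the dispersion term left out there is a reaction energy of 52.5 kcal/mol in electronic energy between the minima at the two ends of the path at B3LYP/def2-SVP//B3LYP-D3(BJ)/def2-SVP in the gas phase. The next single points come out with a reaction energy of 51.0 kcal/mol in electronic energy between the minima at the two ends of the path at M06-2X/def2-TZVP//B3LYP-D3(BJ)/def2-SVP in the gas phase. The final set of single points yields a reaction energy of 50.0 kcal/mol in electronic energy between the minima at the two ends of the path at ωB97M-V/def2-TZVP//B3LYP-D3(BJ)/def2-SVP in the gas phase.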